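Which bonds have to be made, and which broken, in `FC(F)(F)[C:9](CCCC/[CH:1]=[CH:4]/[CH:3]=[CH2:6])=[CH2:7]>>FC(F)(F)[C@@:9]12CCCC[C@H:1]1[CH:4]=[CH:3][CH2:6][CH2:7]2`?

The step drawn here, read from left to right, is an intramolecular Diels-Alder reaction.

Two bonds form: C6-C7 and C1-C9. No bond breaks outright. Three double bonds each drop to a single bond: C6-C3, C4-C1 and C7-C9. One single bond, C3-C4, rises to a double bond.

What is the reactant? It is one open chain with no ring, and it carries both reacting parts. At one end stand four carbons in a row, C1, C4, C3 and C6, with a double bond between C1 and C4, a double bond between C3 and C6, and the single bond C3-C4 joining them. The double bond between C1 and C4 is drawn with the chain and C3 on opposite sides. At the other end stands the double bond between C7 and C9.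

What links the two parts? Four methylene groups in a row run from C1 to C9, and this tether is their one connection.

What sits at the reacting atoms? C6 and C7 are methylene ends, each bearing two hydrogens. C1, C4 and C3 each bear one hydrogen, and C1 also holds the tether. C9 bears no hydrogen: it holds the trifluoromethyl group and the tether.

What is new in the product, `FC(F)(F)[C@:9]12[CH2:7][CH2:6][CH:3]=[CH:4][C@@H:1]1CCCC2`? It has two rings. The new bonds C6-C7 and C1-C9 close a six-membered ring of C1, C4, C3, C6, C7 and C9, with its one double bond between C3 and C4. The tether, with C1 and C9, makes up a second six-membered ring, and the two rings share the bond C1-C9. C1 now bears one hydrogen and three carbons; C9 bears the trifluoromethyl group and three ring carbons. Both are stereocentres as drawn.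

Both barriers are electronic energies in the gas phase, counted from the reactant at its lowest located minimum, on geometries from B3LYP-D3(BJ)/def2-SVP. +5.9 kcal/mol: by so much this step's barrier moves from B3LYP-D3(BJ)/def2-SVP, 23.5 kcal/mol, to ωB97M-V/def2-TZVP, 29.4 kcal/mol. In its class, 329 steps computed alike, the same change comes to +5.0 kcal/mol in the median and to between +4.1 kcal/mol and +6.1 kcal/mol in eight of ten: this step lies inside that span. In eight of ten or more of these steps the class's median, added to the barrier at B3LYP-D3(BJ)/def2-SVP, gave the barrier at ωB97M-V/def2-TZVP to within 1.1 kcal/mol: on a next step of the class computed alike allow for that much. This step's own sum, 28.5 kcal/mol, misses its barrier at ωB97M-V/def2-TZVP by 0.9 kcal/mol: within the allowance.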